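`COc1ccc([C:2]#[N+:8][N-:4]/[CH:6]=[CH:3]/C)cc1`

A para-methoxyphenyl ring sits on C2 and a methyl group sits on C3 in the step `COc1ccc([C:2]#[N+:8][N-:4]/[CH:6]=[CH:3]/C)cc1>>COc1ccc([C:2]2=[N:8][N:4]=[CH:6][C@@H:3]2C)cc1`. Between these two carbons runs the chain N8, N4, C6. N8 bears a formal plus charge, N4 bears a formal minus charge, and the alkene carbons are C6 and C3.

The step drawn here, read from left to right, is a 1,5-electrocyclisation of an N-vinyl nitrile imine.

Which bonds have to change? C2 and C3 are the two ends of the chain, so C2-C3 forms. The product holds a five-membered ring. Along the rim, N4-C6 rises to a double bond and C6-C3 drops to a single bond, while C2-N8 is drawn triple on the left and double on the right. No bond breaks in the drawing. How far has each of these come at the saddle point, and how high is that point?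

Start with the new bond. In what comes next, by bond order is meant the Wiberg bond order in the IAO basis, by charge the IAO charge, at B3LYP-D3(BJ)/def2-SVP. The optimised saddle point, with a single imaginary frequency of 330i cm-1, has C2-C3 at 2.40 Å at the transition state. Beside that stands C2-C3 at 1.51 Å at the product end of the path. The calculation finds C2-C3 with a bond order of 0.32 at the transition state, and C2-C3 has made 26% of its change in bond order.

What about the rest of the rim? On the alkene side, the structure has C6-C3 with a bond order of 1.52 and N4-C6 with a bond order of 1.36. On the nitrogen side, it has N4-N8 with a bond order of 1.35 and C2-N8 with a bond order of 1.93.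

Where on the path does this structure lie? This is an early transition state, and the path has a single stage.

Does charge shift between the two closing ends on the way there? The reactant has C2 with a charge of -0.03 e at the reactant end of the path and C3 with a charge of -0.19 e. The saddle point has C2 with a charge of 0.02 e at the transition state and C3 with a charge of -0.19 e.

How high is the climb, and where does the step end? Here, unless something else is named, an energy here is an electronic energy at ωB97M-V/def2-TZVP on geometries from B3LYP-D3(BJ)/def2-SVP in the gas phase and a barrier is counted from the minimum at the reactant end of the path. The path passes over a barrier of 12.4 kcal/mol above the minimum at the reactant end of the path, in electronic energy at ωB97M-V/def2-TZVP//B3LYP-D3(BJ)/def2-SVP in the gas phase. At its far end stands a reaction energy that comes to -48.6 kcal/mol between the minima at the two ends of the path, in electronic energy at ωB97M-V/def2-TZVP//B3LYP-D3(BJ)/def2-SVP in the gas phase.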